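Question: what does "the barrier" of the step `CC(C)C[C:10]#[N+:5][N-:3][CH:4]=[C:7](C)[CH3:1]>>CC(C)C/[CH:10]=[N:5]/[N:3]=[CH:4]\[C:7](C)=[CH2:1]` come to, and how many different numbers can that one phrase stand for?

The bond H1-C10 forms and the bond H1-C1 breaks. The atom C1 belongs to a methyl group on C7, and C10 stands at the far end of the chain through C4, N3 and N5, where it carries the isobutyl group. Along that chain, C1-C7 rises to a double bond, C7-C4 drops to a single bond and C4-N3 rises to a double bond. The drawing takes N5-C10 from triple to double. The formal charges on N3 and N5 are gone in the product. As drawn, from left to right, this step is a [1,6] shift of hydrogen from a methyl group, cis to the dipole on the far carbon of the vinyl group, to the nitrile carbon of an N-vinyl nitrile imine, giving an azine. This shift is one of two rival steps of this nitrile imine, and this calculation does not show it to beat the other, ring closure to a 4H-pyrazole.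

How high does the saddle point of this step stand? What becomes of that figure when the kind of energy changes, and what becomes of it when the level changes on the same geometries? Unless the sentence names something else, read every energy as electronic energy at ωB97M-V/def2-TZVP on geometries from B3LYP-D3(BJ)/def2-SVP in the gas phase and every barrier as measured from the reactant at its lowest located minimum. On that convention, the calculation finds a barrier of 26.8 kcal/mol above the reactant at its lowest located minimum, in electronic energy at ωB97M-V/def2-TZVP//B3LYP-D3(BJ)/def2-SVP in the gas phase.

Now take the kinds of energy in turn. With the zero-point term included, the step has a barrier of 24.0 kcal/mol above the reactant at its lowest located minimum, in electronic energy with zero-point energy at ωB97M-V/def2-TZVP//B3LYP-D3(BJ)/def2-SVP in the gas phase. Enthalpy comes next, with a barrier of 23.2 kcal/mol above the reactant at its lowest located minimum, in enthalpy at ωB97M-V/def2-TZVP//B3LYP-D3(BJ)/def2-SVP in the gas phase.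

The free energy of activation is the difference in Gibbs energy between the transition state and the reactant, the quantity that transition-state theory ties to a rate constant. The harmonic treatment gives a barrier of 25.3 kcal/mol above the reactant at its lowest located minimum, in free energy (harmonic, 1 atm) at ωB97M-V/def2-TZVP//B3LYP-D3(BJ)/def2-SVP in the gas phase. Treating the low modes after Grimme gives a barrier of 24.9 kcal/mol above the reactant at its lowest located minimum, in free energy (low modes after Grimme, 1 atm) at ωB97M-V/def2-TZVP//B3LYP-D3(BJ)/def2-SVP in the gas phase. For the other standard state, the harmonic treatment yields a barrier of 25.3 kcal/mol above the reactant at its lowest located minimum, in free energy (harmonic, 1 M) at ωB97M-V/def2-TZVP//B3LYP-D3(BJ)/def2-SVP in the gas phase. The low-mode treatment, on that same standard state, yields a barrier of 24.9 kcal/mol above the reactant at its lowest located minimum, in free energy (low modes after Grimme, 1 M) at ωB97M-V/def2-TZVP//B3LYP-D3(BJ)/def2-SVP in the gas phase.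

The same kinds can also be told as shifts on the energies of the optimisation itself. Going from electronic energy to electronic energy with zero-point energy at B3LYP-D3(BJ)/def2-SVP in the gas phase lowers the barrier, counted from the reactant at its lowest located minimum, by 2.8 kcal/mol. Likewise, going from electronic energy to enthalpy at B3LYP-D3(BJ)/def2-SVP in the gas phase lowers the barrier, counted from the reactant at its lowest located minimum, by 3.6 kcal/mol. For the free energy, going from electronic energy to free energy (harmonic, 1 atm) at B3LYP-D3(BJ)/def2-SVP in the gas phase lowers the barrier, counted from the reactant at its lowest located minimum, by 1.5 kcal/mol. With the low modes treated after Grimme, going from electronic energy to free energy (low modes after Grimme, 1 atm) at B3LYP-D3(BJ)/def2-SVP in the gas phase lowers the barrier, counted from the reactant at its lowest located minimum, by 1.9 kcal/mol.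

Next, keep the geometries and change only the method that prices them. Side by side, the barrier in electronic energy above the reactant at its lowest located minimum in the gas phase, always with the saddle point and the minima on both sides as optimised at B3LYP-D3(BJ)/def2-SVP, comes to 25.6 kcal/mol at B3LYP-D3(BJ)/def2-SVP, 27.5 kcal/mol at B3LYP/6-31G(d), 27.0 kcal/mol at M06-2X/6-31G(d), 25.5 kcal/mol at ωB97X-D/6-311+G(d,p) and 26.8 kcal/mol at ωB97M-V/def2-TZVP. Each of these can be set against the method of the optimisation. Going from B3LYP-D3(BJ)/def2-SVP to B3LYP/6-31G(d)//B3LYP-D3(BJ)/def2-SVP, in electronic energy in the gas phase, raises the barrier, counted from the reactant at its lowest located minimum, by 1.9 kcal/mol. Likewise, going from B3LYP-D3(BJ)/def2-SVP to M06-2X/6-31G(d)//B3LYP-D3(BJ)/def2-SVP, in electronic energy in the gas phase, raises the barrier, counted from the reactant at its lowest located minimum, by 1.4 kcal/mol. Finally, going from B3LYP-D3(BJ)/def2-SVP to ωB97X-D/6-311+G(d,p)//B3LYP-D3(BJ)/def2-SVP, in electronic energy in the gas phase, moves the barrier, counted from the reactant at its lowest located minimum, by 0.1 kcal/mol: the two values count as about the same.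

The step leads to the azine `C=C(C)/C=N\N=C\CC(C)C`. The path closes with a reaction energy that comes to -20.0 kcal/mol between the minima at the two ends of the path, in electronic energy at B3LYP-D3(BJ)/def2-SVP in the gas phase. The step has a reaction energy that comes to -25.7 kcal/mol between the minima at the two ends of the path, in electronic energy at ωB97M-V/def2-TZVP//B3LYP-D3(BJ)/def2-SVP in the gas phase.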